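A: Reading `O=C/[CH:3]=[CH:8]/[O:2][CH2:9][C:4]#[CH:6]>>O=C[C@H:3]([CH:6]=[C:4]=[CH2:9])[CH:8]=[O:2]`, C3-C6 has to form and O2-C9 has to break.

B: What happens to the bonds between those two?

A: C3-C8 drops to a single bond, C8-O2 rises to a double bond, and C9-C4 rises to a double bond. C4-C6 is drawn triple on the left and double on the right. At the transition state the reacting atoms form a ring of six atoms.

A: As drawn, from left to right, this step is a propargyl Claisen-type [3,3]-sigmatropic rearrangement to an allene.

B: So we have one saddle point to discuss. How high is it, in which kind of energy, and counted from where?

A: Let us begin with one convention: energies are given in electronic energy at ωB97M-V/def2-TZVP//B3LYP-D3(BJ)/def2-SVP in the gas phase, unless something else is named, and a barrier is counted from the reactant at its lowest located minimum. On that footing the step has a barrier in electronic energy above the reactant at its lowest located minimum at ωB97M-V/def2-TZVP//B3LYP-D3(BJ)/def2-SVP in the gas phase that comes to 35.1 kcal/mol.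

B: What becomes of that figure once zero-point energy enters?

A: With that term included, the step has a barrier in electronic energy with zero-point energy above the reactant at its lowest located minimum at ωB97M-V/def2-TZVP//B3LYP-D3(BJ)/def2-SVP in the gas phase that comes to 32.8 kcal/mol.

B: And the enthalpy?

A: For enthalpy, the step has a barrier in enthalpy above the reactant at its lowest located minimum at ωB97M-V/def2-TZVP//B3LYP-D3(BJ)/def2-SVP in the gas phase that comes to 32.6 kcal/mol.

B: Now take the free energy, with plain harmonic modes.

A: There the step has a barrier in free energy (harmonic, 1 atm) above the reactant at its lowest located minimum at ωB97M-V/def2-TZVP//B3LYP-D3(BJ)/def2-SVP in the gas phase that comes to 33.4 kcal/mol.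

B: What about the treatment of the low modes?

A: Handled after Grimme, they give a barrier in free energy (low modes after Grimme, 1 atm) above the reactant at its lowest located minimum at ωB97M-V/def2-TZVP//B3LYP-D3(BJ)/def2-SVP in the gas phase that comes to 33.3 kcal/mol.

B: That leaves the standard state. What is it?

A: For dissolved species, the standard state is the fixed reference concentration to which the free energy of every species is referred. On that reference, the harmonic treatment gives a barrier in free energy (harmonic, 1 M) above the reactant at its lowest located minimum at ωB97M-V/def2-TZVP//B3LYP-D3(BJ)/def2-SVP in the gas phase that comes to 33.4 kcal/mol. The treatment after Grimme gives a barrier in free energy (low modes after Grimme, 1 M) above the reactant at its lowest located minimum at ωB97M-V/def2-TZVP//B3LYP-D3(BJ)/def2-SVP in the gas phase that comes to 33.3 kcal/mol.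

B: And that full correction, taken at the level of the geometry itself?

A: Going from electronic energy to free energy (low modes after Grimme, 1 M) at B3LYP-D3(BJ)/def2-SVP in the gas phase lowers the barrier, counted from the reactant at its lowest located minimum, by 1.8 kcal/mol.

B: From where else can the count start? One molecule goes in, with no second partner to separate from.

A: The minimum at the reactant end of the path is a starting point of its own. Counted from there, the step has a barrier in electronic energy above the minimum at the reactant end of the path at ωB97M-V/def2-TZVP//B3LYP-D3(BJ)/def2-SVP in the gas phase that comes to 35.1 kcal/mol.

B: Where does the step lead?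

A: It ends at `C=C=CC(C=O)C=O`. The path has a reaction energy in electronic energy between the minima at the two ends of the path at B3LYP-D3(BJ)/def2-SVP in the gas phase that comes to -12.5 kcal/mol. The step shows a reaction energy in electronic energy between the minima at the two ends of the path at ωB97M-V/def2-TZVP//B3LYP-D3(BJ)/def2-SVP in the gas phase that comes to -12.3 kcal/mol.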